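Both paths start from the same two molecules, the boron compound `CO/[CH:2]=[CH:1]/[CH2:8][B:9](OC)OC` and formaldehyde `[CH2:5]=[O:3]`, and both make and break the same bonds. C2-C5 forms between the alkene carbon that bears the methoxy group and the carbonyl carbon. B9-O3 forms between boron and the carbonyl oxygen. C8-B9 breaks, and boron leaves the carbon chain. C1-C8 rises to a double bond, C2-C1 drops to a single bond, and O3-C5 drops to a single bond. Read along the atoms C2, C1, C8, B9, O3 and C5, these changes run around one closed circuit, and the reacting atoms form a ring of six atoms at the transition state on each path.

With the bonds shared, the fork lies in the shape of that ring: the chair path is `CO/[CH:2]=[CH:1]/[CH2:8][B:9](OC)OC.[CH2:5]=[O:3]>>CO[C@H:2]([CH:1]=[CH2:8])[CH2:5][O:3][B:9](OC)OC`, and the boat path is `CO/[CH:2]=[CH:1]/[CH2:8][B:9](OC)OC.[CH2:5]=[O:3]>>CO[C@@H:2]([CH:1]=[CH2:8])[CH2:5][O:3][B:9](OC)OC`. Their product sides, `[CH2:8]=[CH:1][C@H:2]([CH2:5][O:3][B:9](OC)OC)OC` and `[CH2:8]=[CH:1][C@@H:2]([CH2:5][O:3][B:9](OC)OC)OC`, are drawn with opposite configuration at C2, the stereocentre that carries the methoxy group, the vinyl group and C5. These are mirror images, and the hand drawn is arbitrary, since each path gives both enantiomers equally.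

For what comes, by bond order is meant the Wiberg bond order in the IAO basis, by charge the IAO charge, at B3LYP-D3(BJ)/def2-SVP. Three questions stand open. How far has each changing bond come at the chair and at the boat transition state? What barrier does each path have? In what do the two transition states differ?

Take the chair path. Its saddle point has lengths of 2.20 Å for C2-C5 and 1.57 Å for B9-O3 and 1.73 Å for C8-B9 at the chair transition state. How does B9-O3 stand against the other two changing bonds? At the chair transition state, C2-C5 is less advanced than B9-O3, and at the chair transition state, B9-O3 is further along than C8-B9. The boat path comes to a saddle point of its own, with lengths of 2.14 Å for C2-C5 and 1.52 Å for B9-O3 and 1.81 Å for C8-B9 at the boat transition state. Again with B9-O3 as the yardstick, at the boat transition state, C2-C5 is less advanced than B9-O3, and at the boat transition state, C8-B9 is less advanced than B9-O3.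

With both geometries in hand, energies come in, and barriers are counted from the separated molecules; unless something else is named they are given in electronic energy, in the gas phase, at ωB97M-V/def2-TZVP//B3LYP-D3(BJ)/def2-SVP. Across the fork, from the boat path to the chair path the barrier in electronic energy above the separated molecules at ωB97M-V/def2-TZVP//B3LYP-D3(BJ)/def2-SVP in the gas phase goes down by 7.7 kcal/mol, from 11.7 kcal/mol to 4.0 kcal/mol. The chair path is favoured over the boat path, of the paths computed. For comparison, the barrier in electronic energy above the separated molecules at B3LYP-D3(BJ)/def2-SVP in the gas phase on the chair path, -2.2 kcal/mol, is lower than that on the boat path, 5.0 kcal/mol. Over the whole step, the reaction energy in electronic energy between the separate, relaxed molecules of the two sides at ωB97M-V/def2-TZVP//B3LYP-D3(BJ)/def2-SVP in the gas phase on the boat path, -45.9 kcal/mol, and that on the chair path, -45.8 kcal/mol, are about the same. The small gap between them can only come from the conformers computed.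

The next question is where the two saddle points differ. At the boron end of the ring, B9-O3 at the chair transition state, 1.57 Å, is longer than that bond at the boat transition state, 1.52 Å. At the departing carbon, C8-B9 at the boat transition state, 1.81 Å, is longer than that bond at the chair transition state, 1.73 Å. Placed along the path, the chair transition state is early, and the boat transition state is central. In the charges, the two paths are about the same in the charge on C2, the charge on C8 and the charge on B9, all at the transition state. The two atoms from formaldehyde remain to be read. The chair structure places -0.32 e on O3 at the chair transition state and 0.05 e on C5. The boat structure places -0.34 e on O3 at the boat transition state and 0.03 e on C5. The carbon-carbon contact between the two molecules comes next: C2-C5 at the chair transition state, 2.20 Å, is longer than that bond at the boat transition state, 2.14 Å. Does the C2-C5 distance at the transition state go along with the barrier in this pair?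

In this pair the lower barrier in electronic energy above the separated molecules at ωB97M-V/def2-TZVP//B3LYP-D3(BJ)/def2-SVP in the gas phase goes with the longer C2-C5 distance at the transition state.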